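What sits on the reacting atoms in `CCO[CH:10]=[C:7](C)C.C[C:3](=[O:2])[O:1][OH:8]>>CCO[C@@H:10]1[C:7](C)(C)[O:8]1.C[C:3]([OH:2])=[O:1]`? C10 carries an ethoxy group and C7 carries two methyl groups, and these two carbons share the double bond. In the other molecule, O8 is bonded to O1 and H8, while O1 is bonded to C3, which also bears the doubly bonded O2. Which bonds have to change? C10-O8 and C7-O8 form, O8-O1 and O8-H8 break, and H8-O2 forms. As drawn, from left to right, this step is an epoxidation of an alkene by a peracid (the Prilezhaev reaction).

What could be said from the structures alone? The forecaster reasoned that the ethoxy group and the two methyl groups would feed electron density into the double bond. An electrophilic oxygen should then attack it more easily than a plain alkene. The forecaster expected a barrier below that of a plain alkene. It reasoned that a weak oxygen-oxygen bond, the peracid's oxygen-hydrogen bond and the alkene pi bond would be traded for two strong carbon-oxygen bonds and a new oxygen-hydrogen bond. It expected the new ring to take back part of that gain.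

Before any figure, what is being counted? Here is the setting: the setting, unless another is named: electronic energy, ωB97M-V/def2-TZVP//B3LYP-D3(BJ)/def2-SVP, the gas phase, with a barrier measured from the separated molecules. In those terms the calculation finds a barrier that comes to 15.8 kcal/mol above the separated molecules, in electronic energy at ωB97M-V/def2-TZVP//B3LYP-D3(BJ)/def2-SVP in the gas phase. The blind forecast of 10.5 kcal/mol for the barrier in electronic energy above the separated molecules at ωB97M-V/def2-TZVP//B3LYP-D3(BJ)/def2-SVP in the gas phase was 5.3 kcal/mol too low.

Is that one figure enough? With zero-point energy the saddle point stands at a barrier that comes to 15.7 kcal/mol above the separated molecules, in electronic energy with zero-point energy at ωB97M-V/def2-TZVP//B3LYP-D3(BJ)/def2-SVP in the gas phase. Enthalpy brings a barrier that comes to 15.8 kcal/mol above the separated molecules, in enthalpy at ωB97M-V/def2-TZVP//B3LYP-D3(BJ)/def2-SVP in the gas phase. Free energy brings a barrier that comes to 26.1 kcal/mol above the separated molecules, in free energy (harmonic, 1 atm) at ωB97M-V/def2-TZVP//B3LYP-D3(BJ)/def2-SVP in the gas phase. Grimme's handling of the low modes yields a barrier that comes to 27.8 kcal/mol above the separated molecules, in free energy (low modes after Grimme, 1 atm) at ωB97M-V/def2-TZVP//B3LYP-D3(BJ)/def2-SVP in the gas phase. The standard state of a free energy for dissolved species is the reference concentration at which each species is counted when the energy is quoted. On that footing the harmonic treatment yields a barrier that comes to 24.2 kcal/mol above the separated molecules, in free energy (harmonic, 1 M) at ωB97M-V/def2-TZVP//B3LYP-D3(BJ)/def2-SVP in the gas phase. The low-mode treatment gives a barrier that comes to 25.9 kcal/mol above the separated molecules, in free energy (low modes after Grimme, 1 M) at ωB97M-V/def2-TZVP//B3LYP-D3(BJ)/def2-SVP in the gas phase.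

And from where should the count begin? The two partners also form a complex, which offers a second zero. From it the calculation has a barrier that comes to 21.8 kcal/mol above the complex of the two partners, in electronic energy at ωB97M-V/def2-TZVP//B3LYP-D3(BJ)/def2-SVP in the gas phase. The same zero in free energy yields a barrier that comes to 21.9 kcal/mol above the complex of the two partners, in free energy (harmonic, 1 M) at ωB97M-V/def2-TZVP//B3LYP-D3(BJ)/def2-SVP in the gas phase.

Where does the step lead? The two sides show a reaction energy that comes to -56.4 kcal/mol between the separate, relaxed molecules of the two sides, in electronic energy at ωB97M-V/def2-TZVP//B3LYP-D3(BJ)/def2-SVP in the gas phase. The blind forecast of -52.0 kcal/mol for the reaction energy in electronic energy between the separate, relaxed molecules of the two sides at ωB97M-V/def2-TZVP//B3LYP-D3(BJ)/def2-SVP in the gas phase was 4.4 kcal/mol too high. The path shows a reaction energy that comes to -62.2 kcal/mol between the minima at the two ends of the path, in electronic energy at ωB97M-V/def2-TZVP//B3LYP-D3(BJ)/def2-SVP in the gas phase. The calculation also holds a reaction energy that comes to -61.2 kcal/mol between the minima at the two ends of the path, in electronic energy at B3LYP-D3(BJ)/def2-SVP in the gas phase.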